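In `O[C@@H]1[C@H:8]([OH:1])[C@@H:6]1[CH3:4]>>O[C@H]([CH:8]=[O:1])[CH:6]=[CH2:4].[H][H]`, H4-H1 has to be made, and C4-H4, C6-C8 and O1-H1 have to be broken. The steps classed with this one are steps that start from one molecule, taken from two public data sets and computed anew; they share one pattern of bonds with it: a hydrogen-hydrogen bond forms, a carbon-carbon bond breaks, a carbon-hydrogen bond breaks, a hydrogen-oxygen bond breaks, a carbon-carbon single bond becomes a double bond and a carbon-oxygen single bond becomes a double bond. Membership goes by the changing bonds and by which of them share an atom, not by what else the molecule bears; the largest member has 8 non-hydrogen atoms. The reactant, `[CH3:4][C@H:6]1[C@@H:8]([OH:1])[C@H]1O`, is a cyclopropane, a three-membered carbon ring, with one substituent and one hydrogen on each ring carbon. The unlabelled ring carbon bears a hydroxyl group, C8 bears the hydroxyl group made up of O1 and H1, and C6 bears the methyl group C4. H4 is one of the three hydrogens of that methyl group. C6-C8 is the ring bond joining the two labelled ring carbons, and the unlabelled carbon is bonded to both of them. The atoms that change their bonds run as a chain from H4 through C4, C6, C8 and O1 to H1. At the saddle point these reacting atoms form a ring of six atoms. C4-C6 rises to a double bond, and C8-O1 rises to a double bond. The organic product, `[CH2:4]=[CH:6][C@H](O)[CH:8]=[O:1]`, is an open chain with no ring: C8 is now an aldehyde carbon bearing one hydrogen, and C6 and C4 make up a vinyl group. H1 and H4 now make up dihydrogen, `[H][H]`. Electronic energies in the gas phase, barriers from the minimum at the reactant end of the path; both levels on geometries from B3LYP-D3(BJ)/def2-SVP. At M06-2X/def2-TZVP this step's barrier is 60.3 kcal/mol, at ωB97M-V/def2-TZVP 59.3 kcal/mol: a move by -1.0 kcal/mol. The 42 steps of its class computed alike show +0.2 kcal/mol in the median for that change, eight of ten between -1.0 kcal/mol and +0.6 kcal/mol: this step lies at the lower edge of that span. A small median move, +0.2 kcal/mol: the allowance is what to mind; for a next step computed alike expect the barrier at ωB97M-V/def2-TZVP within 1.2 kcal/mol of its barrier at M06-2X/def2-TZVP plus the class's median: the sum lay that near in eight of ten or more of the steps counted. This step's own two misses: 1.0 kcal/mol with nothing added, 1.2 kcal/mol with the median added (60.5 kcal/mol against 59.3 kcal/mol); the second is within the allowance; on this step the median added makes the miss larger, not smaller. This step is itself among the 42 steps counted.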